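The bonds to be made and broken stand between labelled atoms in `C[CH:6]=[N+:3]=[N-:9].COC[CH:1]=[CH2:2]>>COC[C@@H:1]1[C@H:6](C)[N:3]=[N:9][CH2:2]1`. The step drawn here, read from left to right, is a 1,3-dipolar cycloaddition of a diazo compound to an alkene. C6-C1 is a new bond, joining the diazo carbon to the internal alkene carbon, and N9-C2 is a new bond, joining the terminal nitrogen to the methylene end. C6-N3 drops to a single bond, and C1-C2 drops to a single bond. The diazo compound is diazoethane: C6 carries a methyl group and one hydrogen, N3 a formal positive charge, and N9 a formal negative charge. The alkene is allyl methyl ether, in which C1 carries one hydrogen and the methoxymethyl group. The product, `COC[C@H:1]1[CH2:2][N:9]=[N:3][C@H:6]1C`, is a neutral pyrazoline, a five-membered ring running C1, C6, N3, N9, C2, with a double bond between the two nitrogens. In this ring, C1 and C6 are adjacent stereocentres, each with a defined configuration as drawn. Both levels are run on one set of geometries, from B3LYP-D3(BJ)/def2-SVP; reaction energies are differences between the separate, relaxed molecules of the two sides; electronic energies in the gas phase are used throughout. At B3LYP-D3(BJ)/def2-SVP this step's reaction energy is -36.2 kcal/mol; at ωB97M-V/def2-TZVP it is -41.7 kcal/mol, a shift of -5.5 kcal/mol. In this class, with 719 steps counted, the shift has its median at -5.9 kcal/mol; -7.4 kcal/mol to -4.4 kcal/mol holds eight of ten; this step is among those counted and lies inside that span. Given a further step of the class, take 5.9 kcal/mol off the value at B3LYP-D3(BJ)/def2-SVP, and the result estimates that step's reaction energy at ωB97M-V/def2-TZVP, with a margin of 1.5 kcal/mol, that span's farthest reach from its median; what the margin covers is the shift's spread among the counted steps, not the error of either level. For this step the rule yields -36.2 kcal/mol less 5.9 kcal/mol, that is -42.1 kcal/mol, where ωB97M-V/def2-TZVP gives -41.7 kcal/mol, 0.4 kcal/mol away, inside the margin.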